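What sits at the reacting atoms in `C[N:9](C)CC1CC1.C[CH2:6][Br:8]>>C[N+:9](C)(CC1CC1)[CH2:6]C.[Br-:8]`? N9 carries two methyl groups and a cyclopropylmethyl group, with a methylene between the ring and the nitrogen. C6 is a methylene carbon that carries a methyl group and Br8. The step drawn here, read from left to right, is a Menshutkin reaction (an amine with an alkyl halide). Across the arrow N9-C6 forms and C6-Br8 breaks; N9 ends with four carbon substituents and a positive formal charge, and Br8 leaves as bromide with a negative one.

What could be said from these drawings alone? The forecaster reasoned that backside approach at this primary carbon would be straightforward. It expected a charge-separated saddle point, and it expected the polar medium to bring that point down relative to the neutral reactants. Bromide should be a good leaving group. The forecaster expected a barrier typical of an amine attacking a primary bromide in a polar medium. At the far end of the step, one would expect both ions to be well stabilised by the medium. The forecaster reasoned that a strong new bond to nitrogen would replace a weak bond to bromine. It concluded that the reaction should run clearly downhill.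

Two things have to be known: how high the saddle point stands and where the step ends. And what exactly does each figure count? Every energy needs a stated convention: what follows is electronic energy at ωB97M-V/def2-TZVP on geometries from B3LYP-D3(BJ)/ma-def2-SVP (with p functions on hydrogen) in a conductor-like polarizable continuum model of acetonitrile wherever nothing else is named, with each barrier counted from the separated molecules; the geometries were optimised in that medium too.

How high, then, is the saddle point? The calculation finds a barrier of 11.7 kcal/mol in electronic energy above the separated molecules at ωB97M-V/def2-TZVP//B3LYP-D3(BJ)/ma-def2-SVP (with p functions on hydrogen) in a conductor-like polarizable continuum model of acetonitrile. On that height, the blind forecast of 22.0 kcal/mol for the barrier in electronic energy above the separated molecules at ωB97M-V/def2-TZVP//B3LYP-D3(BJ)/ma-def2-SVP (with p functions on hydrogen) in a conductor-like polarizable continuum model of acetonitrile was 10.3 kcal/mol too high.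

Is that the whole answer? One saddle point can be quoted in several kinds of energy, and each has to be asked about in turn. Does zero-point energy move the figure? Going from electronic energy to electronic energy with zero-point energy at B3LYP-D3(BJ)/ma-def2-SVP (with p functions on hydrogen) in a conductor-like polarizable continuum model of acetonitrile moves the barrier, counted from the separated molecules, by 1.0 kcal/mol, which counts as about the same. The saddle point then stands at a barrier of 12.7 kcal/mol in electronic energy with zero-point energy above the separated molecules at ωB97M-V/def2-TZVP//B3LYP-D3(BJ)/ma-def2-SVP (with p functions on hydrogen) in a conductor-like polarizable continuum model of acetonitrile.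

Enthalpy is the next thing to check. Going from electronic energy to enthalpy at B3LYP-D3(BJ)/ma-def2-SVP (with p functions on hydrogen) in a conductor-like polarizable continuum model of acetonitrile raises the barrier, counted from the separated molecules, by 1.2 kcal/mol. That leaves a barrier of 12.9 kcal/mol in enthalpy above the separated molecules at ωB97M-V/def2-TZVP//B3LYP-D3(BJ)/ma-def2-SVP (with p functions on hydrogen) in a conductor-like polarizable continuum model of acetonitrile.

And free energy? Going from electronic energy to free energy (harmonic, 1 atm) at B3LYP-D3(BJ)/ma-def2-SVP (with p functions on hydrogen) in a conductor-like polarizable continuum model of acetonitrile raises the barrier, counted from the separated molecules, by 12.0 kcal/mol. The harmonic treatment yields a barrier of 23.7 kcal/mol in free energy (harmonic, 1 atm) above the separated molecules at ωB97M-V/def2-TZVP//B3LYP-D3(BJ)/ma-def2-SVP (with p functions on hydrogen) in a conductor-like polarizable continuum model of acetonitrile.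

Can the soft vibrations be trusted to a harmonic treatment? The treatment of low modes after Grimme places each vibration's entropy between that of a harmonic oscillator and that of a free rotor, the closer to the rotor the softer the vibration, while zero-point energy and enthalpy stay harmonic. With low modes so treated, the saddle point carries a barrier of 24.8 kcal/mol in free energy (low modes after Grimme, 1 atm) above the separated molecules at ωB97M-V/def2-TZVP//B3LYP-D3(BJ)/ma-def2-SVP (with p functions on hydrogen) in a conductor-like polarizable continuum model of acetonitrile.

The standard state is still open. Harmonic free energy at the other standard state comes to a barrier of 21.8 kcal/mol in free energy (harmonic, 1 M) above the separated molecules at ωB97M-V/def2-TZVP//B3LYP-D3(BJ)/ma-def2-SVP (with p functions on hydrogen) in a conductor-like polarizable continuum model of acetonitrile. Low modes after Grimme at that standard state give a barrier of 22.9 kcal/mol in free energy (low modes after Grimme, 1 M) above the separated molecules at ωB97M-V/def2-TZVP//B3LYP-D3(BJ)/ma-def2-SVP (with p functions on hydrogen) in a conductor-like polarizable continuum model of acetonitrile.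

Where does the step lead? The calculation reports a -30.9 kcal/mol reaction energy in electronic energy between the minima at the two ends of the path at B3LYP-D3(BJ)/ma-def2-SVP (with p functions on hydrogen) in a conductor-like polarizable continuum model of acetonitrile. It also has a -30.1 kcal/mol reaction energy in electronic energy between the minima at the two ends of the path at ωB97M-V/def2-TZVP//B3LYP-D3(BJ)/ma-def2-SVP (with p functions on hydrogen) in a conductor-like polarizable continuum model of acetonitrile. The last figure is a -25.2 kcal/mol reaction energy in electronic energy between the separate, relaxed molecules of the two sides at ωB97M-V/def2-TZVP//B3LYP-D3(BJ)/ma-def2-SVP (with p functions on hydrogen) in a conductor-like polarizable continuum model of acetonitrile. The blind forecast of -10.0 kcal/mol for the reaction energy in electronic energy between the separate, relaxed molecules of the two sides at ωB97M-V/def2-TZVP//B3LYP-D3(BJ)/ma-def2-SVP (with p functions on hydrogen) in a conductor-like polarizable continuum model of acetonitrile was 15.2 kcal/mol too high.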